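`O=[C:5]1[CH:2]=[C:6](c2ccccc2)[C@@H:7]1Oc1ccccc1>>O=[C:5]=[CH:2]/[C:6](c1ccccc1)=[CH:7]\Oc1ccccc1`

`O=[C:5]1[CH:2]=[C:6](c2ccccc2)[C@@H:7]1C(F)(F)F>>O=[C:5]=[CH:2]/[C:6](c1ccccc1)=[CH:7]\C(F)(F)F`

As drawn, from left to right, either reaction is an electrocyclic ring opening of a cyclobutenone to a vinylketene.

In the phenoxy member and the trifluoromethyl member alike, the reactant is a cyclobutenone: a four-membered ring of carbon atoms that holds a ketone and an alkene, with a phenyl group on the alkene. The ring runs from C5 through C2, C6 and C7 and back to C5. C5 is the carbonyl carbon. C2 bears a hydrogen and is double-bonded to C6, which bears the phenyl group. C7 is the saturated ring carbon, joined to C5 and C6 and bearing a hydrogen. In both reactions C5-C7 breaks, and no bond forms between atoms that were apart, so the ring opens to a chain. C5-C2 rises to a double bond, C2-C6 drops to a single bond, and C6-C7 rises to a double bond. The one group that differs stands on C7, an atom that loses a bond: the phenoxy member has a phenoxy group there, attached through its oxygen, and the trifluoromethyl member has a trifluoromethyl group, attached through its carbon. Each product is a vinylketene, in which the carbonyl oxygen, C5 and C2 make up the ketene unit. C7 is now an alkene carbon, and it still carries its hydrogen and the group that differs.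

The barriers are told in electronic energy, all of them at B3LYP-D3(BJ)/def2-SVP; either member's barrier starts from the reactant at its lowest located minimum; no structure is optimised anew in the solvent model: the geometries are the gas-phase ones; no lower barrier is named where the two lie within 1.0 kcal/mol. The phenoxy member's barrier stands at 32.5 kcal/mol and the trifluoromethyl member's at 25.3 kcal/mol in the gas phase; between the two lies a gap of 7.2 kcal/mol, the trifluoromethyl member being the lower. In a conductor-like polarizable continuum model of acetonitrile one finds a barrier of 33.7 kcal/mol for the phenoxy member and of 26.9 kcal/mol for the trifluoromethyl member; between the two lies a gap of 6.8 kcal/mol, the trifluoromethyl member being the lower. The change from the gas phase to the conductor-like model of acetonitrile moves the phenoxy member's barrier by +1.2 kcal/mol and the trifluoromethyl member's by +1.6 kcal/mol; the gap, the trifluoromethyl member's barrier less the phenoxy member's, goes from -7.2 kcal/mol to -6.8 kcal/mol: a move of 0.4 kcal/mol. Across 350 counted pairs of 307 reactions in this class, a barrier's move has a median size of 1.4 kcal/mol, a gap's move one of 0.4 kcal/mol, and eight of ten gaps move by no more than 0.7 kcal/mol; of the 237 pairs whose gap is called in the gas phase, the order is kept in the conductor-like model of acetonitrile by 213, turned round by none and too close to call for 24; the count holds this pair too. Where a further pair of the class comes in, take the gap in the gas phase as the estimate of the gap in the conductor-like model of acetonitrile, usually to within 0.7 kcal/mol; a single barrier is another matter: its median move, 1.4 kcal/mol, is at least twice the gap's, 0.4 kcal/mol; what is counted is how the change of medium carries through a pair, not the error of the continuum model. Here the gap moves by 0.4 kcal/mol and so lies within the 0.7 kcal/mol that eight of ten keep; and the order stands: the lower barrier is the trifluoromethyl member's in the gas phase and in the conductor-like model of acetonitrile.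

How often such an estimate holds was counted on some computed cases of the class; for further cases it may hold less often.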